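I begin with the step as drawn: `c1n2ncnc(Nc3ccc4n(ncc4c3)Cc3cccc(F)c3)c2c(CN2CCNC[C:6]([O:5][CH2:1][CH:3]=[CH2:8])=[CH:9]2)c1>>n12c(c(ncn2)Nc2cc3cnn(c3cc2)Cc2cc(ccc2)F)c(cc1)CN1CCNC[C:6]([C@H:9]1[CH2:8][CH:3]=[CH2:1])=[O:5]`. I read the groups on the reacting atoms. O5 sits on C6 and carries the allyl group. C1 is its methylene carbon, C3 its middle carbon, C8 its terminal carbon. C6 is double-bonded to C9. C9 bears one hydrogen and the ring nitrogen. That nitrogen also carries a methylene link to a fused ring system. The ring holding this double bond has seven atoms, two of them nitrogen. The rest of the molecule, with its fluorinated benzene ring, holds none of the bonds drawn as forming or breaking.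

Now I list the changes. C9, C6, O5, C1, C3 and C8 form one chain of bonded atoms, and C8 and C9 are its two termini. C8-C9 forms. C1-O5 breaks. C6-C9 becomes single. O5-C6 rises to a double bond. C3-C1 becomes double. C8-C3 falls to a single bond. In the product C6 is a ketone carbon and C9 carries the allyl chain. As drawn, the step is a Claisen shift of an allyl enol ether.

I have my open questions. How long are the forming and breaking bonds at the saddle point? How far has each of the six bonds changed there? How high does the barrier lie? What is the reaction energy?

I take the lengths now. The saddle point has C8-C9 measuring 2.30 Å and C1-O5 at 1.96 Å at the saddle. My two references are C1-O5 measuring 1.43 Å in the path's first minimum and C8-C9 measuring 1.55 Å at the path's product end.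

I turn to the extent of change, and GFN2-xTB provided the Wiberg bond orders. For the forming and breaking bonds, the saddle point carries a bond order of 0.31 for C8-C9 in the transition state and a bond order of 0.39 for C1-O5. On the ring side, I find a bond order of 1.40 for C6-C9 and a bond order of 1.41 for O5-C6. On the allyl side, I find a bond order of 1.41 for C3-C1 and a bond order of 1.54 for C8-C3.

That settles the structure, so I move on to the energy. The origin of coordinates and energies is a neural network potential, OrbMol v2. Throughout, the zero is the minimum on the reactant side, with gas-phase electronic energy, save where noted. For the height of the saddle point, the computation returns a 30.0 kcal/mol barrier. I close with the balance of the whole step, which carries a reaction energy of -15.8 kcal/mol, from one end of the path to the other. A single starting conformer lies behind the barrier. The potential was trained to match ωB97M-V with def2-TZVPD. A shift fitted to DFT on like steps lowered the energy of the saddle point by three tenths of a kcal/mol.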